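The molecule `N#CC1([OH:3])CCCC1` has a five-membered carbon ring, and one ring carbon bears both a cyano group and a hydroxyl group. That hydroxyl group is the reacting end of the molecule: its oxygen is O3 and its hydrogen is H3. The partner `[CH2:2]=[O+:9][O-:6]` is a chain of three heavy atoms: a methylene end C2, a central oxygen O9 with a formal positive charge, and a terminal oxygen O6 with a formal negative charge. C2 carries two hydrogens and, beside O9, nothing else.

What has to change between these structures? With labels on the reacting atoms, the two partners go to one product: `[CH2:2]=[O+:9][O-:6].N#CC1([OH:3])CCCC1>>N#CC1([O:3][CH2:2][O:9][OH:6])CCCC1`. Reading the two sides, C2-O3 forms, O6-H3 forms, O3-H3 breaks, and C2-O9 drops to a single bond. H3 thus leaves O3 and ends on the terminal oxygen O6. The cyano group and the ring stand unchanged in the product. The step drawn here, read from left to right, is an addition of the O-H bond of a single water or alcohol molecule across a carbonyl oxide, computed in the gas phase.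

How high is the saddle point of this step? One saddle point can carry several numbers for its barrier, each tied to the way it is counted, and the terms have to come in with the number. The level is ωB97M-V/def2-TZVP//B3LYP-D3(BJ)/def2-SVP in the gas phase, the energies are given in electronic energy and a barrier is counted from the complex of the two partners, unless something else is named. For this step the calculation finds a barrier that comes to 9.1 kcal/mol above the complex of the two partners, in electronic energy at ωB97M-V/def2-TZVP//B3LYP-D3(BJ)/def2-SVP in the gas phase.

Does that number stay put when the geometries are kept and the electronic energy comes from other methods? On the geometries optimised at B3LYP-D3(BJ)/def2-SVP, the saddle point's and those of the minima on both sides, the barrier in electronic energy above the complex of the two partners in the gas phase comes to 9.1 kcal/mol at B3LYP-D3(BJ)/def2-SVP, 8.6 kcal/mol at B3LYP-D3(BJ)/6-31G(d), 10.0 kcal/mol at B3LYP-D3(BJ)/def2-TZVP, 10.2 kcal/mol at M06-2X/def2-TZVP and 9.1 kcal/mol at ωB97M-V/def2-TZVP. Each value can be set against the one from the method of the geometry itself. In the first comparison, going from B3LYP-D3(BJ)/def2-SVP to B3LYP-D3(BJ)/6-31G(d)//B3LYP-D3(BJ)/def2-SVP, in electronic energy in the gas phase, moves the barrier, counted from the complex of the two partners, by 0.5 kcal/mol: the two values count as about the same. In the second, going from B3LYP-D3(BJ)/def2-SVP to B3LYP-D3(BJ)/def2-TZVP//B3LYP-D3(BJ)/def2-SVP, in electronic energy in the gas phase, moves the barrier, counted from the complex of the two partners, by 0.9 kcal/mol: the two values count as about the same. In the third, going from B3LYP-D3(BJ)/def2-SVP to M06-2X/def2-TZVP//B3LYP-D3(BJ)/def2-SVP, in electronic energy in the gas phase, raises the barrier, counted from the complex of the two partners, by 1.1 kcal/mol.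

What becomes of the barrier when a continuum model surrounds the molecules? The calculation has two models for each of two solvents. For one solvent, at B3LYP-D3(BJ)/def2-SVP, in electronic energy, a conductor-like polarizable continuum model of acetonitrile in place of the gas phase moves the barrier, counted from the complex of the two partners, by 0.3 kcal/mol: the two values count as about the same. With the second model of that solvent, at B3LYP-D3(BJ)/def2-SVP, in electronic energy, the SMD (solvation model based on density) continuum model of acetonitrile in place of the gas phase moves the barrier, counted from the complex of the two partners, by 0.4 kcal/mol: the two values count as about the same. For the other solvent, at B3LYP-D3(BJ)/def2-SVP, in electronic energy, a conductor-like polarizable continuum model of toluene in place of the gas phase moves the barrier, counted from the complex of the two partners, by 0.2 kcal/mol: the two values count as about the same. With its second model, at B3LYP-D3(BJ)/def2-SVP, in electronic energy, the SMD (solvation model based on density) continuum model of toluene in place of the gas phase moves the barrier, counted from the complex of the two partners, by 0.2 kcal/mol: the two values count as about the same.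

Where does the step lead, once the chain from O3 through C2 and O9 to O6 stands in the product?

The path has a -33.9 kcal/mol reaction energy between the minima at the two ends of the path, in electronic energy at B3LYP-D3(BJ)/def2-SVP in the gas phase.

The step has a -37.2 kcal/mol reaction energy between the minima at the two ends of the path, in electronic energy at ωB97M-V/def2-TZVP//B3LYP-D3(BJ)/def2-SVP in the gas phase.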